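`c1ccc([C:5]2=[CH:4][CH:8]=[CH:9]CC2)cc1.N#C[C:1]#[CH:7]`

Two bonds have to be made, C9-C1 and C5-C7, and none has to be broken outright, in the reaction drawn as `c1ccc([C:5]2=[CH:4][CH:8]=[CH:9]CC2)cc1.N#C[C:1]#[CH:7]>>N#C[C:1]1=[CH:7][C@@:5]2(c3ccccc3)CC[C@@H:9]1[CH:8]=[CH:4]2`. As drawn, from left to right, this step is a Diels-Alder reaction with an alkyne as the dienophile. One molecule is a six-membered carbon ring whose double bonds are C4-C5 and C9-C8, joined through the single bond C8-C4. Two methylene groups link C9 and C5 and complete the ring. C5 carries a phenyl group and no hydrogen, while C4, C8 and C9 carry one hydrogen each. The other molecule is an alkyne with the triple bond C1-C7, a cyano group on C1 and a hydrogen on C7. C5 and C9 are the ends of the diene, and these are the ring carbons that take new partners: C9 bonds to C1, the carbon with the cyano group, and C5, the carbon with the phenyl group, bonds to C7, the carbon with the hydrogen. In the old ring, C4-C5 drops to a single bond, C9-C8 drops to a single bond, and C8-C4 rises to a double bond. In the alkyne part, C1-C7 drops to a double bond. New in the product is a bridge of two carbons, C1 and C7, across the old ring, and the molecule is now a bicycle with C5 and C9 as its bridgeheads. C5 now bears four carbon neighbours, one of them in the phenyl group, and C9 bears three carbon neighbours and its hydrogen. In the steps of this class two molecules meet at the saddle point; either barrier is a height above the separated molecules; energies, harmonic frequencies and geometries are from B3LYP-D3(BJ)/def2-SVP, gas phase. Vibrations keep half a quantum each even at absolute zero: the zero-point energy; its change on the way to the saddle point goes into the barrier. For this step the calculation gives 14.4 kcal/mol in electronic energy and 15.3 kcal/mol with zero-point energy: its correction is +0.9 kcal/mol. 377 of this class's steps give a median correction of +1.1 kcal/mol; their middle four fifths span +0.8 kcal/mol to +1.5 kcal/mol; the step told here lies inside that range. On a further step of the class add 1.1 kcal/mol to the electronic barrier and keep a margin of 0.4 kcal/mol: that held in at least four of five counted steps. Here: 14.4 kcal/mol plus 1.1 kcal/mol makes 15.5 kcal/mol, against 15.3 kcal/mol computed: 0.2 kcal/mol apart, inside the margin.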